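`C[C:9]1=[CH:5][C@H:7]2[O:11][C:10](=O)[C@:2]1(C(F)(F)F)[CH:1]=[CH:6]2>>O=[C:10]=[O:11].C[c:9]1[c:2](C(F)(F)F)[cH:1][cH:6][cH:7][cH:5]1`

`CO[C@@:2]12[CH:1]=[CH:6][C@@H:7]([O:11][C:10]1=O)[CH:5]=[C:9]2C>>CO[c:2]1[cH:1][cH:6][cH:7][cH:5][c:9]1C.O=[C:10]=[O:11]`

Read from left to right, both reactions drawn here are of one class: each is a retro-Diels-Alder loss of carbon dioxide from the bicyclic adduct of a 2-pyrone and an alkyne.

The trifluoromethyl member and the methoxy member start from the same skeleton: a six-membered carbon ring spanned by a two-atom ester bridge. The ring runs through C2, C1, C6, C7, C5 and C9. The bridge is made of the carbonyl carbon C10 and the ester oxygen O11, with C10 tied to C2 and O11 tied to C7, so C2 and C7 are the two bridgeheads. The ring holds two double bonds, C1-C6 and C5-C9, and C9 carries a methyl group. The same thing happens in both reactions: C2-C10 and C7-O11 break, and no bond forms between atoms that were apart. The one group that is changed sits on C2, an atom that loses a bond: a trifluoromethyl group in the trifluoromethyl member, and a methoxy group, attached through its oxygen, in the methoxy member. C2 is also the neighbour of C9. The bridge leaves as carbon dioxide, and the six-membered ring stays behind as a benzene ring, with the changed group on C2 and the methyl group beside it on C9.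

Either member's barrier starts from the reactant at its lowest located minimum; one set of geometries, from B3LYP-D3(BJ)/def2-SVP, serves both levels; the numbers compared are electronic energies in the gas phase; a gap is called only where it is larger than 1.0 kcal/mol.

At B3LYP-D3(BJ)/def2-SVP the barrier is 14.2 kcal/mol for the trifluoromethyl member and 11.8 kcal/mol for the methoxy member, a gap of 2.4 kcal/mol with the methoxy member as the lower.

The trifluoromethyl member comes to a barrier of 19.0 kcal/mol at ωB97M-V/def2-TZVP, the methoxy member to one of 16.6 kcal/mol: the two lie 2.4 kcal/mol apart, and the methoxy member has the lower barrier.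

Going from B3LYP-D3(BJ)/def2-SVP to ωB97M-V/def2-TZVP, the barrier of the trifluoromethyl member moves by +4.8 kcal/mol, that of the methoxy member by +4.8 kcal/mol; the gap, the methoxy member's barrier less the trifluoromethyl member's, stays at -2.4 kcal/mol: unchanged to the tenth.

Taking the counted pairs of the class together, 329 pairs of 247 reactions, the median size of a barrier's move is 4.9 kcal/mol, that of a gap's move 0.2 kcal/mol; 0.4 kcal/mol or less is the move of eight gaps in ten; of the 129 pairs with a called gap at B3LYP-D3(BJ)/def2-SVP the order is the same at ωB97M-V/def2-TZVP for 118, the other way round for none and too close to call for 11; this pair is among those counted.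

Turning to a further pair of the class, carry the gap over from B3LYP-D3(BJ)/def2-SVP to ωB97M-V/def2-TZVP unchanged and allow 0.4 kcal/mol, which covers eight cases of ten; the barriers themselves move at least twice as far: 4.9 kcal/mol in the median against 0.2 kcal/mol; the 0.4 kcal/mol comes from the spread of the gaps' moves and says nothing of the error of either level.

This pair's gap moves by 0.0 kcal/mol, within the allowance of 0.4 kcal/mol; the order of the two holds, with the methoxy member the lower at B3LYP-D3(BJ)/def2-SVP as at ωB97M-V/def2-TZVP.

How often such an estimate holds was counted on some computed cases of the class; for further cases it may hold less often.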